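`COC(=O)C(C)(C)[S:9]C.FC(F)(F)[C:8](=[O:3])[O:1][OH:7]`

Notes for later. S9 carries a methyl group and a quaternary carbon, and that carbon bears two methyl groups and the methyl ester group. On the other partner, C8 carries the trifluoromethyl group, O3 sits on C8 as the carbonyl oxygen, and O1 links C8 to O7, which holds H7. The step as drawn: `COC(=O)C(C)(C)[S:9]C.FC(F)(F)[C:8](=[O:3])[O:1][OH:7]>>COC(=O)C(C)(C)[S@@:9](C)=[O:7].FC(F)(F)[C:8]([OH:3])=[O:1]`. Two bonds form, S9-O7 and H7-O3, and two break, O7-H7 and O7-O1. In the drawing C8-O3 drops to a single bond and O1-C8 rises to a double bond.

The step drawn here, read from left to right, is an oxidation of a sulfide or thiophene at sulfur by a peracid. The barrier is computed for the neutral sulfide and the neutral peracid in the gas phase, so it gives no rate, and this step alone does not show how a sulfide compares with its sulfoxide.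

From the structures alone the forecaster reasoned that the sulfur lone pair would attack O7 and that O7-O1 would cleave. It expected the trifluoromethyl group on C8 to make O7 strongly electrophilic and to lower the barrier. The forecaster argued that the ester-bearing carbon would withdraw only mildly and that the sulfur would stay a reasonably good nucleophile. The forecaster pictured H7 still on O7 at the transition state, with the hop to O3 coming only afterward. S9-O7 should therefore change before O7-H7. An exothermic oxidation of a good nucleophile by an activated peracid should have an early transition state. The forecaster thought that the late proton shift would give the path two stages.

Now the path itself. Unless something else is named, an energy here is an electronic energy at B3LYP-D3(BJ)/def2-SVP in the gas phase and a barrier is counted from the complex of the two partners. By bond order is meant the Wiberg bond order in the IAO basis, by charge the IAO charge. The bonds to watch are S9-O7 and O7-O1, and in the calculation at 2% of the stretch of the path in which the bonds change, the electronic energy at B3LYP-D3(BJ)/def2-SVP in the gas phase is 7.5 kcal/mol above the complex of the two partners, with S9-O7 at 2.51 Å (bond order 0.15), H7-O3 at 1.91 Å (0.06), O7-H7 at 0.99 Å (0.77), O7-O1 at 1.54 Å (0.82).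

Where does the transition state lie? 16% of the stretch of the path in which the bonds change lies before the transition state. The blind forecast that the transition state would be early holds: early or late is judged here by the bond orders: on average the four forming and breaking bonds have come 15% of their way at the transition state (early under 40%, late over 60%), which makes it early; the place on the way, in per cent of the stretch, is a second measure. S9-O7 is further along than O7-H7 at the transition state.

How high does that saddle stand? The calculation gives a 15.2 kcal/mol barrier at ωB97M-V/def2-TZVP//B3LYP-D3(BJ)/def2-SVP in the gas phase, in electronic energy, above the complex of the two partners. The path itself carries an 8.8 kcal/mol barrier at B3LYP-D3(BJ)/def2-SVP in the gas phase, in electronic energy, above the complex of the two partners. The blind forecast of 12.0 kcal/mol for the barrier in electronic energy above the complex of the two partners at B3LYP-D3(BJ)/def2-SVP in the gas phase was 3.2 kcal/mol too high.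

Do the bonds change together or one after the other? Along the path O7-O1 changes before O7-H7. Along the path H7-O3 and O7-H7 change together. Along the path H7-O3 lags behind S9-O7. As for the sequence of S9-O7 and O7-H7, the blind forecast that S9-O7 would change before O7-H7 along the path holds: along the path S9-O7 changes before O7-H7. The forecast that the path would run in two stages does not hold: along the path the bonds change in one stage.

Now look at O7-H7 and H7-O3 once more, with S9-O7 and O7-O1 beside them: at 50% of the stretch of the path in which the bonds change, the electronic energy at B3LYP-D3(BJ)/def2-SVP in the gas phase is 0.2 kcal/mol above the complex of the two partners, with S9-O7 at 1.93 Å (bond order 0.74), H7-O3 at 1.77 Å (0.12), O7-H7 at 1.01 Å (0.73), O7-O1 at 2.08 Å (0.22).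

From the point at 50% of that stretch the energy has 43.8 kcal/mol yet to fall to the minimum at the product end of the path. The step has a reaction energy of -43.6 kcal/mol at B3LYP-D3(BJ)/def2-SVP in the gas phase, in electronic energy, between the minima at the two ends of the path. Oxidised sulfur needs a larger basis than def2-SVP. On the same geometries the more reliable ωB97M-V/def2-TZVP gives this step a reaction energy of -53.1 kcal/mol.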